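`[CH2:2]=[O+:5][O-:9].N#Cc1ccc([CH:6]=[CH2:7])cc1>>N#Cc1ccc([C@H:6]2[O:9][O:5][CH2:2][CH2:7]2)cc1`

`[CH2:2]=[O+:5][O-:9].COc1ccccc1[CH:6]=[CH2:7]>>COc1ccccc1[C@@H:6]1[O:9][O:5][CH2:2][CH2:7]1`

The pair shown is made of two reactions of a single class: from left to right as drawn, a 1,3-dipolar cycloaddition of a carbonyl oxide to an alkene each time.

Note to self: the single change between the two structures is the group on C6, a 4-cyanophenyl group in the 4-cyanophenyl member and a 2-methoxyphenyl group in the 2-methoxyphenyl member. Each left-hand side has two molecules. One is the carbonyl oxide: methylene carbon C2 double-bonded to the central O5, which carries the positive charge, and terminal O9, which carries the negative charge. The other is the alkene, with C6 double-bonded to C7. Each right-hand side is one molecule with a five-membered ring. Its atoms, each bonded to the next, are C6, O9, O5, C2 and C7, with C7 bonded to C6 again. The same changes apply to both members. C2-C7 forms and O9-C6 forms. C2-O5 drops to a single bond, and C7-C6 drops to a single bond. Both formal charges are gone on the right. On both sides of each reaction, the benzene ring is bonded directly to C6, an atom whose bonds change. The varied substituent sits further off: the cyano group on the ring carbon opposite the one bearing C6, the methoxy group on the ring carbon next to it.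

One definition serves both members: right-hand side less left-hand side, taken between the separate, relaxed molecules of the two sides; two reaction energies within 1.0 kcal/mol of each other are too close to call; otherwise the more negative one is named as the lower; reactants and products keep the structures optimised at B3LYP-D3(BJ)/def2-SVP, where their harmonic frequencies are computed as well; what is compared throughout is the reaction energy at B3LYP-D3(BJ)/def2-SVP in the gas phase; in the free energies the temperature is 298.15 K and each molecule is an ideal gas at 1 atm; both reactions join two molecules into one; the entropy lost with the free motion of two molecules enters only the free energy, with a plus sign.

In electronic energy the 4-cyanophenyl member shows a reaction energy of -65.8 kcal/mol, the 2-methoxyphenyl member one of -67.7 kcal/mol: the 2-methoxyphenyl member is lower in reaction energy by 1.9 kcal/mol.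

In free energy, -48.3 kcal/mol is computed as the reaction energy of the 4-cyanophenyl member, -49.4 kcal/mol as that of the 2-methoxyphenyl member; the difference comes to 1.1 kcal/mol, and the lower value belongs to the 2-methoxyphenyl member.

Subtracting the 4-cyanophenyl member's reaction energy from the 2-methoxyphenyl member's gives the energy of a formal exchange: the 2-methoxyphenyl member's reaction forwards, the 4-cyanophenyl member's backwards.

Between electronic energy and free energy the shifts in reaction energy are +17.5 kcal/mol for the 4-cyanophenyl member, +18.3 kcal/mol for the 2-methoxyphenyl member; that takes the difference from -1.9 kcal/mol to -1.1 kcal/mol: a change of 0.8 kcal/mol.

Within the class (196 counted pairs from 175 reactions), the median sizes are 17.9 kcal/mol for the shift of a reaction energy and 0.4 kcal/mol for the change of a difference; in eight pairs out of ten the change stays at 0.8 kcal/mol or less; ranking is possible in electronic energy for 136 pairs: in free energy the ranking comes out the same in 121, opposite in none, too close to call in 15; that count includes this pair.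

In the case of one more pair from this class, take the difference as it stands in electronic energy and use that value in free energy: eight pairs out of ten stay within 0.8 kcal/mol; the lower member stays the lower in 121 of 136 pairs that can be ranked; one reaction energy alone shifts by 17.9 kcal/mol in the median, at least double the 0.4 kcal/mol of a difference; what is measured is the change of the kind of energy, not the error of the harmonic treatment.

The rule, applied to this pair, misses by 0.8 kcal/mol, within the 0.8 kcal/mol allowed; the ranking is the same both times: the 2-methoxyphenyl member lies lower in electronic energy and in free energy.

How often such an estimate holds was counted on some computed cases of the class; for further cases it may hold less often.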